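The reaction as drawn is `C[C:3](/[CH:4]=[C:9](/c1ccccn1)[CH:1]=[CH2:5])=[C:7]=O>>C[C:3]1=[CH:4][C:9](c2ccccn2)=[CH:1][CH2:5][C:7]1=O`, and its reacting atoms can be read straight off it: C7 is the ketene carbon, doubly bonded to oxygen and to C3, and C5 is the methylene end of a vinyl group on C9.

As drawn, from left to right, this step is a six-electron ring closure of a dienylketene to a cyclohexa-2,4-dienone.

What is each molecule? The reactant is an open chain. C3 carries a methyl group and is singly bonded to C4, a carbon with one hydrogen. C4 is doubly bonded to C9, which carries a pyridyl group, attached through the ring carbon next to nitrogen, and is singly bonded to C1. C1 has one hydrogen and is doubly bonded to C5. The product is a cyclic ketone with a six-membered ring of carbon atoms.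

Which bonds differ between the two sides? C7-C5 forms and closes the ring, and no bond is lost outright. C7-C3 drops to a single bond, C4-C9 drops to a single bond, and C1-C5 drops to a single bond. C3-C4 rises to a double bond, and C9-C1 rises to a double bond.

What sits at the new bond in the product? C7 is the ketone carbon, bound to oxygen, C3 and C5. C5 is a ring methylene between C7 and C1.

Electronic energies in the gas phase are used throughout; the geometries come from B3LYP-D3(BJ)/def2-SVP and stay the same at both levels; each reaction energy is taken between the minima at the two ends of the path.

This step's reaction energy is -30.9 kcal/mol at M06-2X/def2-TZVP and -32.9 kcal/mol at ωB97M-V/def2-TZVP: a shift of -2.0 kcal/mol.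

In this class, with 67 steps counted, the same change of level shifts the reaction energy by -2.0 kcal/mol in the median, by -2.4 kcal/mol to -1.8 kcal/mol in eight of ten; this step, one of those counted, lies inside that span.

For a further step in this class, the estimate of the reaction energy at ωB97M-V/def2-TZVP is the value at M06-2X/def2-TZVP less 2.0 kcal/mol, usually to within 0.4 kcal/mol, as far as that span reaches from the median; the margin tells how well the one level can stand in for the other in this class, not how accurate either is.

Worked on this step, -30.9 kcal/mol less 2.0 kcal/mol makes -32.9 kcal/mol: the value at ωB97M-V/def2-TZVP, to the tenth.

How often such an estimate holds was counted on some computed cases of the class; for further cases it may hold less often.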